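Take `[CH2:5]=[NH+:1][CH2-:4].C[C:9]#[C:3]c1c(F)c(F)c(F)c(F)c1F>>C[C:9]1=[C:3](c2c(F)c(F)c(F)c(F)c2F)[CH2:4][NH:1][CH2:5]1` and read off the bonds. Two bonds have to form, C5-C9 and C4-C3, and no bond is drawn as breaking. What changes instead? C5-N1 drops to a single bond, and C9-C3, drawn triple in `C[C:9]#[C:3]c1c(F)c(F)c(F)c(F)c1F`, is drawn double in `C[C:9]1=[C:3](c2c(F)c(F)c(F)c(F)c2F)[CH2:4][NH:1][CH2:5]1`. Walk round the new ring and you count five atoms: C9, C3, C4, N1 and C5.

The partner that adds across the triple bond is `C=[NH+][CH2-]`, and it stays the same throughout this comparison. Now the one change. Replace the pentafluorophenyl group on C3 by a 2-methoxyphenyl group, and the other partner becomes `C[C:9]#[C:3]c1ccccc1OC`. In the pentafluorophenyl group, each of the five free ring positions carries fluorine. In the 2-methoxyphenyl group, the methoxy group sits on the ring carbon next to the one bonded to C3.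

Where does the varied group sit relative to the reacting atoms? Directly on C3, an atom that gains a bond in this step, namely C4-C3. C9, the other end of the triple bond, keeps its methyl group in both members, and its new bond is C5-C9.

So you have a few open questions. How high is the barrier in each member? Does C4-C3, the bond at the changed carbon, look any different at the saddle point? What about C5-C9, one atom further off? And where does the step end?

Start with the energies. The setting, unless another is named: electronic energy, ωB97M-V/def2-TZVP//B3LYP-D3(BJ)/def2-SVP, the gas phase, with a barrier measured from the complex of the two partners. On the barrier, going from the pentafluorophenyl member to the 2-methoxyphenyl member raises the barrier in electronic energy above the complex of the two partners at ωB97M-V/def2-TZVP//B3LYP-D3(BJ)/def2-SVP in the gas phase by 1.8 kcal/mol, from 4.3 kcal/mol to 6.1 kcal/mol.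

Now go to the transition states, one bond at a time. By bond order is meant the Wiberg bond order in the IAO basis, at B3LYP-D3(BJ)/def2-SVP. Begin at the carbon that carries the changed group. C4-C3 at the transition state of the pentafluorophenyl member, 2.64 Å, is longer than that bond at the transition state of the 2-methoxyphenyl member, 2.59 Å.

Next, set the two forming bonds side by side within each member. C5-C9 at the transition state of the pentafluorophenyl member, 2.42 Å, is shorter than C4-C3, 2.64 Å, and C5-C9 at the transition state of the 2-methoxyphenyl member, 2.39 Å, is shorter than C4-C3, 2.59 Å.

What do the remaining measures of the saddle point say, C5-C9 among them? The two members are about the same in the C5-C9 distance, the mean share of their change in bond order that the two forming bonds have made and the synchronicity, all at the transition state. Where on the path do these structures lie? The transition state is early in both members.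

And where does the step end? The reaction energy in electronic energy between the minima at the two ends of the path at ωB97M-V/def2-TZVP//B3LYP-D3(BJ)/def2-SVP in the gas phase for the 2-methoxyphenyl member, -81.7 kcal/mol, is higher than that for the pentafluorophenyl member, -83.1 kcal/mol.

How far does the effect hang on the method? Look at the barriers once more. The pentafluorophenyl member has a 3.1 kcal/mol barrier in electronic energy above the complex of the two partners at B3LYP-D3(BJ)/def2-SVP in the gas phase for the pentafluorophenyl member. The 2-methoxyphenyl member comes to a 4.8 kcal/mol barrier in electronic energy above the complex of the two partners at B3LYP-D3(BJ)/def2-SVP in the gas phase for the 2-methoxyphenyl member.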